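I look at the reactant as drawn, `C#CCCC#N`. A cyano group sits at one end, a terminal alkyne at the other, and two methylene groups lie between them. I see two ways to rearrange this chain, and I take them one at a time.

Channel 2 is `C#CC[CH2:5][C:6]#[N:1]>>C#CC[CH2:5][N+:1]#[C-:6]`. Only three atoms take part: the methylene carbon C5, the cyano carbon C6 and the nitrogen N1. C5-C6 breaks. C5-N1 forms. The reacting atoms make a ring of three at the saddle point. In the product the chain hangs on nitrogen, and the drawn structure puts a positive formal charge on N1 and a negative one on C6. The alkyne is a bystander.

Channel 1 is `[N:1]#[C:6][CH2:5][CH2:3][C:7]#[CH:4]>>[N:1](=[C:6]=[CH2:5])[CH:4]=[C:7]=[CH2:3]`. Here both ends of the chain are involved. C3-C5 breaks, the bond between the two methylene carbons. C4-N1 forms, joining the alkyne's terminal carbon to the nitrogen. The reacting atoms make a ring of six. The product `[CH2:3]=[C:7]=[CH:4][N:1]=[C:6]=[CH2:5]` carries cumulated double bonds on both sides of N1.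

What would one say from the structures alone? The forecaster reasoned that the six-membered ring lets bond breaking and bond making go hand in hand, so that the framework would keep its electron pairing. The forecaster thought that the nitrogen terminus would add something to that barrier. For the three-membered ring, the forecaster argued that one bond must be largely severed and remade at the neighbouring atom, with no helping substituent on the alkyl group. It reasoned that the product of this migration should lie well above the reactant, and that the transition state would inherit this. The forecaster expected that channel 1 would have the lower barrier by a clear margin.

Now the saddle points. For what follows, by bond order is meant the Wiberg bond order in the IAO basis, at B3LYP-D3(BJ)/def2-SVP on the data set's geometries. For the three-membered ring the calculation gives 1.86 Å for C5-N1 and 1.76 Å for C5-C6 at the transition state of channel 2. On how far each has come: C5-N1 has made 41% of its change in bond order, and C5-C6 has made 46% of its change in bond order. For the six-membered ring the calculation gives 1.72 Å for C4-N1 and 2.11 Å for C3-C5 at the transition state of channel 1. There C4-N1 has made 58% of its change in bond order, and C3-C5 has made 55% of its change in bond order. On where these saddle points stand between the two sides: the transition state is central in both channels.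

Now I need energies. For these, the level is ωB97X-D3/def2-TZVP in the gas phase and the energies are given in electronic energy, unless something else is named; a barrier is counted from the reactant as the data set optimised it. The energies at ωB97X-D3/def2-TZVP are those of the data set of Grambow, Pattanaik and Green; the set checked for each saddle point that the motion of the imaginary mode fits the bonds that change and reports no path followed down from any of them; bond orders, charges and any energy named at B3LYP-D3(BJ)/def2-SVP are ours, on the data set's geometries.

I take the two product sides next. The calculation finds that the reaction energy in electronic energy at ωB97X-D3/def2-TZVP in the gas phase (between the two sides as the data set optimised them) on channel 1, 27.0 kcal/mol, is higher than that on channel 2, 21.0 kcal/mol.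

Then the barriers. On the two barriers: the blind forecast that channel 1 would have the lower barrier holds: the barrier in electronic energy at ωB97X-D3/def2-TZVP in the gas phase (above the reactant as the data set optimised it) on channel 2, 61.8 kcal/mol, is higher than that on channel 1, 57.7 kcal/mol. The calculation finds that the barrier in electronic energy at ωB97X-D3/def2-TZVP in the gas phase (above the reactant as the data set optimised it) of channel 2 lies 4.1 kcal/mol above that of channel 1. On the verdict between the two: channel 1 is favoured over channel 2, of the channels that the data set holds from this reactant. On the size of the gap: the blind forecast of 17.0 kcal/mol for the gap by which channel 1 would lie below the other, both barriers taken in electronic energy at ωB97X-D3/def2-TZVP in the gas phase (above the reactant as the data set optimised it), came out 12.9 kcal/mol too large.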